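A: Take `C[C:10]1=[CH:3][CH2:6][C:5](c2cccc(Cl)c2)=[CH:2][CH2:4]1>>C[c:10]1[cH:3][cH:6][c:5](-c2cccc(Cl)c2)[cH:2][cH:4]1.[H][H]`: H6-H4 forms, while H6-C6 and C4-H4 break. As drawn, from left to right, this step is a loss of dihydrogen from a cyclohexa-1,4-diene to an arene.

B: Where do those two hydrogens start?

A: H6 is on C6 and H4 is on C4, and these are the two methylene carbons of the reactant. The drawn ring has six members. C3 and C10 lie on one side between the methylene carbons, C5 and C2 on the other. C10 carries the methyl group and C5 carries the chlorophenyl ring.

B: And the ring bonds between them?

A: C3-C10 and C2-C5 are the drawn double bonds. C6-C3 and C10-C4 gain double-bond character, and so do C6-C5 and C4-C2.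

B: Then the questions are plain. How high is the saddle point that separates this ring from the arene and dihydrogen? How does that number move with the kind of energy quoted? And where does the step end?

A: The convention comes at the start: the level is ωB97M-V/def2-TZVP//B3LYP-D3(BJ)/def2-SVP in the gas phase and the energies are given in electronic energy, unless something else is named; a barrier is counted from the minimum at the reactant end of the path. For this saddle point the calculation gives a barrier in electronic energy above the minimum at the reactant end of the path at ωB97M-V/def2-TZVP//B3LYP-D3(BJ)/def2-SVP in the gas phase that comes to 49.9 kcal/mol.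

B: Now add the vibrations, one term at a time. What comes with zero-point energy?

A: That term brings a barrier in electronic energy with zero-point energy above the minimum at the reactant end of the path at ωB97M-V/def2-TZVP//B3LYP-D3(BJ)/def2-SVP in the gas phase that comes to 45.3 kcal/mol.

B: Enthalpy next?

A: Here we reach a barrier in enthalpy above the minimum at the reactant end of the path at ωB97M-V/def2-TZVP//B3LYP-D3(BJ)/def2-SVP in the gas phase that comes to 44.8 kcal/mol.

B: And free energy, with every vibration kept harmonic?

A: That treatment has a barrier in free energy (harmonic, 1 atm) above the minimum at the reactant end of the path at ωB97M-V/def2-TZVP//B3LYP-D3(BJ)/def2-SVP in the gas phase that comes to 45.9 kcal/mol.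

B: What happens to the soft vibrations?

A: In the treatment after Grimme, each vibration's entropy lies between that of a harmonic oscillator and that of a free rotor, the softer the vibration the closer to the rotor, while zero-point energy and enthalpy stay harmonic. Applied to this saddle point, it yields a barrier in free energy (low modes after Grimme, 1 atm) above the minimum at the reactant end of the path at ωB97M-V/def2-TZVP//B3LYP-D3(BJ)/def2-SVP in the gas phase that comes to 45.7 kcal/mol.

B: And the standard state?

A: With the other standard state, the harmonic treatment gives a barrier in free energy (harmonic, 1 M) above the minimum at the reactant end of the path at ωB97M-V/def2-TZVP//B3LYP-D3(BJ)/def2-SVP in the gas phase that comes to 45.9 kcal/mol. The treatment after Grimme gives a barrier in free energy (low modes after Grimme, 1 M) above the minimum at the reactant end of the path at ωB97M-V/def2-TZVP//B3LYP-D3(BJ)/def2-SVP in the gas phase that comes to 45.7 kcal/mol.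

B: Where does the step lead?

A: The calculation finds a reaction energy in electronic energy between the minima at the two ends of the path at ωB97M-V/def2-TZVP//B3LYP-D3(BJ)/def2-SVP in the gas phase that comes to 0.7 kcal/mol. The step also shows a reaction energy in electronic energy between the minima at the two ends of the path at B3LYP-D3(BJ)/def2-SVP in the gas phase that comes to -1.6 kcal/mol.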